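`COC(=O)[N-:7][N+:6](C)=[CH2:5].CO[CH:9]=[CH2:3]`

The structures as drawn carry a methoxycarbonyl group on N7, a methyl group on N6 and a methoxy group on C9, in the reaction `COC(=O)[N-:7][N+:6](C)=[CH2:5].CO[CH:9]=[CH2:3]>>COC(=O)[N:7]1[N:6](C)[CH2:5][C@@H:9](OC)[CH2:3]1`. As drawn, from left to right, this step is a 1,3-dipolar cycloaddition of an azomethine imine to an alkene. The azomethine imine `[CH2:5]=[N+:6](C)[N-:7]C(=O)OC` offers a chain of three atoms, C5, N6 and N7. C5 is a methylene end, with two hydrogens and no other substituent, and a double bond joins it to N6. N6 stands in the middle of the chain, carries the formal positive charge and bears the methyl group. N7 carries the formal negative charge and is bonded to the carbonyl carbon of the methoxycarbonyl group. The alkene `[CH2:3]=[CH:9]OC` offers two atoms, C9 and C3, joined by a double bond. C9 holds one hydrogen and the oxygen of the methoxy group. C3 is a methylene end with two hydrogens. Two bonds form in this step. C5-C9 joins the methylene end of the chain to the carbon of the alkene that bears the methoxy group. N7-C3 joins the nitrogen that bears the methoxycarbonyl group to the methylene end of the alkene. C5-N6 drops to a single bond, and C9-C3 drops to a single bond. The product `COC(=O)[N:7]1[CH2:3][C@H:9](OC)[CH2:5][N:6]1C` holds a ring of five atoms, in the sequence N7, N6, C5, C9, C3, and it has no formal charges. N7 keeps its methoxycarbonyl group, N6 its methyl group and C9 its methoxy group. The two nitrogens remain bonded to each other. C5 now stands between N6 and C9, and C3 stands between C9 and N7. C9 is the one stereocentre of the product, drawn with a defined configuration. The question for the path is how far C5-C9 and N7-C3 have come at the saddle point, and where this step stands among its like. How far a bond has come means the share that it has made of its change in Wiberg bond order between the path's two ends; energies are electronic, at B3LYP-D3(BJ)/def2-SVP, in the gas phase, counted from the complex of the two partners. 11.0 kcal/mol up to the saddle point, -40.3 kcal/mol from end to end of the path. The saddle point in numbers: C5-C9 2.26 Å (bond order 0.34) and N7-C3 2.21 Å (bond order 0.31). At the saddle point the two forming bonds have come 33% of their way on the mean; its class, 120 steps computed alike, has a median of 31%, with eight of ten from 27% to 34%: this step lies at the upper edge of that span, within a point of its end. Of these steps the half with a reaction energy of -37.5 kcal/mol or under has its saddle points at a median of 31%, the other half at 32%: within a point of each other: in this class the two halves do not part; this step is of the more downhill half. Three classes, computed alike and ordered by their median reaction energies, each with that median and, behind it, the median of how far the bonds have come at its saddle points: this step's class, 120 steps: -37.5 kcal/mol, 31%; a [2+2] cycloaddition of a ketene with an alkene to a cyclobutanone, 53 steps: -28.4 kcal/mol, 41%; a loss of carbon monoxide from a pyrrole-2,3-dione to an imidoylketene, 49 steps: +39.7 kcal/mol, 75%. Eight of ten or more of the steps of this step's class keep within 4 points of its median; allow for as much on a next step of the class. At the more reliable ωB97M-V/def2-TZVP the median reaction energy for the loss of carbon monoxide from a pyrrole-2,3-dione to an imidoylketene would be about +31 kcal/mol in place of +39.7 kcal/mol.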